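Student: How high is the barrier when this tetrazine meets cyclobutene, and how long are the two new bonds at the saddle point?

Tutor: Let us begin with the drawn structures: `C1N(c2ccc(cc2)C)CCN(c2nc3c(o2)ccc(NC(c2ccc(cc2)-[c:2]2[n:9][n:11][c:4](C)[n:1][n:8]2)=O)c3)C1.C1C[CH:10]=[CH:3]1>>C1N(CCN(c2nc3c(ccc(c3)NC(=O)c3ccc(cc3)[C@@:2]34[C@H:10]5[C@@H:3]([C@:4](C)([N:1]=[N:8]4)[N:11]=[N:9]3)CC5)o2)C1)c1ccc(cc1)C`. On the left stand the substrate and the cyclobutene. The part of the substrate to watch is the six-membered ring of C2, N9, N11, C4, N1 and N8, which holds four nitrogens and two carbons. C2 bears the aryl ring that carries the amide, and C4 bears a methyl group. In the cyclobutene, C3 and C10 are the two carbons of the double bond. On the right, C2 is bonded to C10 and C4 to C3, so two new carbon-carbon bonds have formed, and C10-C3 has dropped to a single bond. In the product, C2-N9, C2-N8, N11-C4 and C4-N1 are drawn single, and N9-N11 and N1-N8 are drawn double. This is a cycloaddition of an alkene to a tetrazine, as far as the bicycle that still holds nitrogen.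

Now reason forward from those drawings. The forecaster saw the structures, the bonds that change, the method and what was asked, but no number. The forecaster judged the tetrazine ring to be electron-poor. It reasoned that a low empty orbital of that ring would pair well with the raised filled orbital of the cyclobutene. The forecaster judged the cyclobutene to be much less activated than cyclopropene. It reasoned that the methyl group would donate slightly and that the aryl group would be roughly neutral, which would leave the tetrazine only moderately activated. The forecaster assumed that this large substrate would bind the small alkene fairly well. It reasoned that counting from that bound pair would add to the barrier, because the contact between the partners would be partly lost at the transition state.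

For the lengths, the forecaster reasoned that a strongly exothermic step would have an early to middling transition state. The forecaster argued that the conjugation of the aryl group would make C2 resist pyramidalisation. It reasoned that bonding at C4 would let C2 keep that conjugation. The forecaster concluded that C4-C3 should be somewhat shorter than C2-C10.

Turn now to the calculation. The origin of the coordinates and energies is the neural network potential OrbMol v2. The potential was built to copy ωB97M-V with def2-TZVPD. Geometries and energies both carry a correction from a small network taught on like steps at the potential's target DFT level. The scale is gas-phase electronic energy, from the complex of the two partners. For this step the computation shows a barrier of 14.8 kcal/mol. The blind guess of 18.0 kcal/mol for the barrier was 3.2 kcal/mol too high. The energy balance of the step is a -23.5 kcal/mol reaction energy from start to end of the path. A single conformer and arrangement of the partners was followed, and a lower one may exist.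

How far have the bonds changed at the saddle point? Charges and Wiberg bond orders were taken from GFN2-xTB. The calculation shows a bond order of 0.27 for C2-C10 at the saddle point, a bond order of 0.31 for C4-C3 and a bond order of 1.53 for C10-C3. Around C2 the ring has a bond order of 1.23 for C2-N9 and a bond order of 1.24 for C2-N8. Around C4 it has a bond order of 1.23 for N11-C4 and a bond order of 1.23 for C4-N1. The two nitrogen-nitrogen bonds of the ring stand at a bond order of 1.54 for N9-N11 and a bond order of 1.53 for N1-N8.

That brings us to the distances. The product has C2-C10 measuring 1.55 Å at the path's product end and C4-C3 at 1.54 Å at the product end. The optimised saddle point shows C2-C10 measuring 2.19 Å. The forecast of 2.27 Å for C2-C10 came out 0.08 Å too long. Its partner bond appears with a C4-C3 distance of 2.12 Å in the transition structure. The guess of 2.20 Å for C4-C3 was 0.08 Å too long.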